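The bonds to be made in `[CH:6]#[N+:7][NH-:1].CO/[CH:2]=[CH:9]/[N+](=O)[O-]>>CO[C@H:2]1[NH:1][N:7]=[CH:6][C@@H:9]1[N+](=O)[O-]` are C6-C9 and N1-C2. The step drawn here, read from left to right, is a 1,3-dipolar cycloaddition of a nitrile imine to an alkene. The nitrile imine on the left is a chain of three heavy atoms: C6, which carries one hydrogen, is triply bonded to N7, which bears a formal positive charge, and N7 is joined to N1, which carries one hydrogen and a formal negative charge. The alkene has a carbon-carbon double bond between C2 and C9, drawn trans. C2 carries a methoxy group and one hydrogen; C9 carries a nitro group and one hydrogen. On the right stands one neutral molecule, a ring of five atoms in the sequence C2, N1, N7, C6, C9. C6-C9 closes the ring at the carbon end of the nitrile imine, and N1-C2 closes it at the nitrogen end. C6-N7 is a triple bond on the left and a double bond in the ring, and C9-C2 drops to a single bond. No two atoms bonded on the left are separated on the right. The formal charges on N7 and N1 are absent in the ring. C2 and C9 are stereocentres in the product, each drawn with a defined configuration. A reaction energy is the difference between the separate, relaxed molecules of the two sides; one set of geometries, optimised at B3LYP-D3(BJ)/def2-SVP, serves both levels; all energies are electronic energies in the gas phase. The reaction energy of this step is -53.2 kcal/mol at B3LYP/def2-SVP, -58.4 kcal/mol at B3LYP-D3(BJ)/def2-SVP, a shift of -5.2 kcal/mol. For this class (323 counted steps), the median shift is -7.1 kcal/mol and eight of ten fall between -9.2 kcal/mol and -5.6 kcal/mol; among those counted, this step lies over that span. For a further step of this class, take 7.1 kcal/mol off the value at B3LYP/def2-SVP, and the result estimates that step's reaction energy at B3LYP-D3(BJ)/def2-SVP, give or take 2.1 kcal/mol, as far as that span reaches from the median; the margin is on the shift between the two levels alone, not on how accurate either level is. This step by the rule: -53.2 kcal/mol less 7.1 kcal/mol comes to -60.3 kcal/mol; the value computed at B3LYP-D3(BJ)/def2-SVP is -58.4 kcal/mol, a gap of 1.9 kcal/mol, inside the margin; a step beyond the span's end nearer the median can still lie inside the margin, which is the span's longer side.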